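`[CH2:8]=[N+:3]=[N-:5].C[C:4](C)=[CH:6]C=O>>C[C:4]1(C)[CH2:8][N:3]=[N:5][C@@H:6]1C=O`

`[CH2:8]=[N+:3]=[N-:5].CC(=O)O[CH:6]=[C:4](C)C>>CC(=O)O[C@@H:6]1[N:5]=[N:3][CH2:8][C:4]1(C)C`

The pair shown is made of two reactions of a single class: from left to right as drawn, a 1,3-dipolar cycloaddition of a diazo compound to an alkene each time.

The single change between the two structures is the group on C6: a formyl group in the formyl member, an acetoxy group in the acetoxy member. The formyl group is joined to C6 through its carbonyl carbon, the acetoxy group through its ester oxygen. On the left-hand side of each reaction stand two molecules. One is the diazo compound, in which the methylene carbon C8 is double-bonded to N3 and N3 is double-bonded to N5, with a positive formal charge on N3 and a negative one on N5. The other is an alkene with its double bond between C4 and C6, where C4 bears two methyl groups and C6 bears one hydrogen and the group that varies. On the right-hand side of each reaction stands one molecule, with a ring of five atoms: C4, C8, N3, N5 and C6 in that order. It has two bonds that the left-hand side has not, C8-C4 and N5-C6, and N3 and N5 carry no formal charge. C8-N3 drops to a single bond. C4-C6 drops to a single bond. On both sides the group that varies sits directly on C6, an atom whose bonds change.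

Lower means further towards the negative; at 1.0 kcal/mol or less apart, two reaction energies are too close to call; the reaction energies compared are electronic ones, from the single level B3LYP-D3(BJ)/def2-SVP; for both members the reaction energy is taken between the separate, relaxed molecules of the two sides, right-hand side less left-hand side; the structures of reactants and products were optimised once, in the gas phase, and both media use them.

In the gas phase the formyl member shows a reaction energy of -23.5 kcal/mol, the acetoxy member one of -30.5 kcal/mol: the acetoxy member is lower in reaction energy by 7.0 kcal/mol.

The formyl member's reaction energy in a conductor-like polarizable continuum model of acetonitrile amounts to -25.0 kcal/mol, the acetoxy member's to -32.6 kcal/mol; the acetoxy member's reaction energy is the lower of the two, by 7.6 kcal/mol.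

The difference, the acetoxy member's reaction energy less the formyl member's, is itself a reaction energy: that of a formal exchange, the acetoxy member's reaction run forwards and the formyl member's run backwards.

Between the gas phase and the conductor-like model of acetonitrile the shifts in reaction energy are -1.5 kcal/mol for the formyl member, -2.1 kcal/mol for the acetoxy member; the difference between the two changes by 0.6 kcal/mol, from -7.0 kcal/mol to -7.6 kcal/mol.

For this class the count runs over 132 pairs, which draw on 150 reactions: 0.6 kcal/mol is the median size of a difference's change, 1.6 kcal/mol that of a reaction energy's shift; in eight pairs out of ten the change is 1.3 kcal/mol or less; for the 92 pairs that can be ranked in the gas phase, the ranking in the conductor-like model of acetonitrile is the same in 84, reversed in none and too close to call in 8; that count includes this pair.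

For a pair of the class that was not counted, carry the difference in the gas phase over unchanged; eight times out of ten the difference in the conductor-like model of acetonitrile lies within 1.3 kcal/mol of that; the lower member stays the lower in 84 of 92 pairs that can be ranked; for a single reaction energy the median shift is 1.6 kcal/mol, two times the difference's 0.6 kcal/mol or more; what is measured is the change of medium, not the error of the continuum model.

For this pair the rule is off by 0.6 kcal/mol, a miss within the 1.3 kcal/mol that covers eight pairs in ten; the ranking is the same both times: the acetoxy member lies lower in the gas phase and in the conductor-like model of acetonitrile.

How often such an estimate holds was counted on some computed cases of the class; for further cases it may hold less often.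

B3LYP-D3(BJ)/def2-SVP puts the gas-phase reaction energies too high: on the same geometries ωB97M-V/def2-TZVP gives -32.0 kcal/mol for the formyl member and -37.5 kcal/mol for the acetoxy member.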